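Which bonds does the step `O=[C:1]([N:6]=[N+:8]=[N-:9])[CH2:4]Oc1ccccc1>>[N:9]#[N:8].O=[C:1]=[N:6][CH2:4]Oc1ccccc1` make and break, and where does this step stand in its class?

C1 is a carbonyl carbon: it carries the carbonyl oxygen, the methylene carbon C4 and N6, the attached nitrogen of an azide group. C4 carries two hydrogens and the oxygen of a phenoxy group. N6 is bonded to N8, which bears a formal positive charge, and the terminal nitrogen N9 bears a formal negative charge. The left side is the single molecule `[N-]=[N+]=NC(=O)COc1ccccc1`, an acyl azide. The right side holds two molecules: dinitrogen, `N#N`, and the isocyanate `O=C=NCOc1ccccc1`.

The step drawn here, read from left to right, is a Curtius rearrangement.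

On the product side, C4-N6 is a new bond and C4-C1 is gone: C4, with its hydrogens and its phenoxy oxygen, passes from C1 to N6. N6-N8 breaks, and N8 and N9 depart as dinitrogen, where N8-N9 is the triple bond of that molecule. C1-N6 rises to a double bond. C1 then stands between two double bonds, one to the carbonyl oxygen and one to N6. Both product molecules are drawn with no formal charges.

Electronic energies in the gas phase are used throughout; both levels are run on one set of geometries, from B3LYP-D3(BJ)/def2-SVP; by reaction energy is meant the difference between the separate, relaxed molecules of the two sides.

This step's reaction energy reads -51.1 kcal/mol at B3LYP/def2-SVP and -47.9 kcal/mol at B3LYP-D3(BJ)/def2-SVP: a shift of +3.2 kcal/mol.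

Within the class, over 224 counted steps, the shift has its median at +3.2 kcal/mol; +2.4 kcal/mol to +3.8 kcal/mol holds eight of ten; this step is among those counted and lies inside that span.

With a further step of this class in hand, the class's rule gives that step's reaction energy at B3LYP-D3(BJ)/def2-SVP as the one at B3LYP/def2-SVP plus 3.2 kcal/mol; 0.8 kcal/mol is the margin (how far that span reaches from its median); it is the shift's spread that the margin measures: how near either level comes to the true value is another matter.

On this step -51.1 kcal/mol plus 3.2 kcal/mol gives -47.9 kcal/mol, which is the value computed at B3LYP-D3(BJ)/def2-SVP to the tenth. B3LYP-D3(BJ)/def2-SVP puts this step's reaction energy too high: on the same geometries ωB97M-V/def2-TZVP gives -57.0 kcal/mol.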